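Question: for the ring closure `Fc1c(F)c(F)c([C:3]([CH:4]=[C:10]=[O:2])=[O:8])c(F)c1F.C[C:9](C(F)(F)F)=[O:7]>>C[C@:9]1(C(F)(F)F)[O:8][C:3](c2c(F)c(F)c(F)c(F)c2F)=[CH:4][C:10](=[O:2])[O:7]1`, where along the path does the transition state lie, how high is the barrier, and in what manner do the two new bonds change?

Start with what the drawn structures show. In `Fc1c(F)c(F)c([C:3]([CH:4]=[C:10]=[O:2])=[O:8])c(F)c1F` the atoms O8, C3, C4 and C10 make a chain of four. C3 carries the pentafluorophenyl ring and the oxygen O8. C4 carries one hydrogen. C10 is the central ketene carbon and bears the terminal oxygen O2. In `C[C:9](C(F)(F)F)=[O:7]` the carbonyl carbon C9 carries a methyl group and a trifluoromethyl group, and O7 is its oxygen. The product `C[C@:9]1(C(F)(F)F)[O:8][C:3](c2c(F)c(F)c(F)c(F)c2F)=[CH:4][C:10](=[O:2])[O:7]1` holds a six-membered ring with two ring oxygens. To reach it, O8-C9 forms and C10-O7 forms. As drawn, C3-C4 rises to a double bond, while O8-C3, C4-C10 and C9-O7 each drop to a single bond.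

From the structures alone, the forecaster reasoned that the pentafluorophenyl group would make C10 a strong electrophile. It reasoned that O7 would be the nucleophilic end of the ketone, so that its attack on C10 should be the opening event. The forecaster thought that O8 would become a good nucleophile only once this attack had pushed negative charge onto it. The path was therefore expected to run through one saddle in two stages, with ring closure expected on the far side of the saddle. The forecaster judged that the saddle should sit in the middle of the path. For the height, the forecaster argued that the trifluoromethyl group would weaken O7 as a nucleophile, and that this should offset the activation of the ketene.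

Now the path itself, with two conventions stated beforehand. For energies, barriers are counted from the complex of the two partners; unless something else is named they are given in electronic energy, in the gas phase, at B3LYP-D3(BJ)/def2-SVP. For bonding, the bond orders are of Wiberg's kind, in the IAO basis.

The place to look at is the top of the energy profile, with both oxygen-carbon contacts in view: 47% into the stretch of the path in which the bonds change, the electronic energy at B3LYP-D3(BJ)/def2-SVP in the gas phase stands at 6.3 kcal/mol above the complex of the two partners; O8-C9 is 2.04 Å long (bond order 0.24), C10-O7 is 2.01 Å long (0.25). The climb to this saddle comes out as a barrier of 6.3 kcal/mol in electronic energy above the complex of the two partners at B3LYP-D3(BJ)/def2-SVP in the gas phase. Beside it stands a barrier of 9.7 kcal/mol in electronic energy above the complex of the two partners at ωB97M-V/def2-TZVP//B3LYP-D3(BJ)/def2-SVP in the gas phase. On the height, the blind forecast of 18.0 kcal/mol for the barrier in electronic energy above the complex of the two partners at B3LYP-D3(BJ)/def2-SVP in the gas phase came out 11.7 kcal/mol too high. As to where the saddle lies, the blind forecast that the transition state would be central does not hold: judged by how far the bond changes have come, the transition state is early.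

Next, look at the same two contacts beyond the saddle, on the product side. In the calculation, 75% into the stretch of the path in which the bonds change, the electronic energy at B3LYP-D3(BJ)/def2-SVP in the gas phase stands at 1.0 kcal/mol below the complex of the two partners; O8-C9 is 1.74 Å long (bond order 0.60), C10-O7 is 1.66 Å long (0.62). Regarding the sequence of the two new bonds: the blind forecast that C10-O7 would change before O8-C9 along the path stays open: the calculation does not settle it. The forecast that the path would run in two stages does not hold: the path has a single stage.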